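Bonds first. The reaction as drawn is `F[C:8]([CH+][C:1](F)=[CH2:2])=[CH2:6]>>F[C+:8]1C=[C:1](F)[CH2:2][CH2:6]1`. C6-C2 forms. C6-C8 drops to a single bond. C1-C2 drops to a single bond. I read the rest off the drawing. Both fluorines stay where they are, one on C1 and one on C8. C2 and C6 are the two methylene ends of the open chain. The formal positive charge sits on the central carbon, the one between C1 and C8. In the product that central carbon is double-bonded to C1, and the formal charge sits on C8. The chain has closed on itself, and the ring as drawn has five atoms.

As drawn, from left to right, this step is a 4 pi electrocyclic ring closure of a pentadienyl cation.

Now I put my questions. How high is the climb to the saddle point? From which starting point do I count it? What happens to that number when I keep the geometries and change the method? What happens when I add a continuum medium? I take them in that order, and I commit to one convention before I quote anything.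

Energies are given in electronic energy at ωB97M-V/def2-TZVP//B3LYP-D3(BJ)/def2-SVP in the gas phase, unless something else is named, and a barrier is counted from the reactant at its lowest located minimum. For this ring closure the calculation gives a 9.3 kcal/mol barrier in electronic energy above the reactant at its lowest located minimum at ωB97M-V/def2-TZVP//B3LYP-D3(BJ)/def2-SVP in the gas phase.

That is my reference number. Now the starting point. This is one molecule, so there is no pair of partners to count from. The path itself ends in a minimum on the reactant side, and that minimum is a starting point of its own. From there the count gives a 2.3 kcal/mol barrier in electronic energy above the minimum at the reactant end of the path at ωB97M-V/def2-TZVP//B3LYP-D3(BJ)/def2-SVP in the gas phase.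

Next the method. I hold the geometries fixed and let the energy change. In the calculation, on the geometries optimised at B3LYP-D3(BJ)/def2-SVP, the saddle point's and those of the minima on both sides, the barrier in electronic energy above the reactant at its lowest located minimum in the gas phase comes to 12.0 kcal/mol at B3LYP-D3(BJ)/def2-SVP, 11.3 kcal/mol at M06-2X/6-311+G(d,p), 11.1 kcal/mol at M06-2X/def2-TZVP, 10.8 kcal/mol at ωB97X-D/def2-SVP and 9.3 kcal/mol at ωB97M-V/def2-TZVP.

Now I set each method against the one that made the geometries. I begin with one functional. Going from B3LYP-D3(BJ)/def2-SVP to M06-2X/6-311+G(d,p)//B3LYP-D3(BJ)/def2-SVP, in electronic energy in the gas phase, moves the barrier, counted from the reactant at its lowest located minimum, by 0.7 kcal/mol, which counts as about the same. I keep that functional and change the basis set. Going from B3LYP-D3(BJ)/def2-SVP to M06-2X/def2-TZVP//B3LYP-D3(BJ)/def2-SVP, in electronic energy in the gas phase, moves the barrier, counted from the reactant at its lowest located minimum, by 0.9 kcal/mol, which counts as about the same. Then I change the functional. Going from B3LYP-D3(BJ)/def2-SVP to ωB97X-D/def2-SVP//B3LYP-D3(BJ)/def2-SVP, in electronic energy in the gas phase, lowers the barrier, counted from the reactant at its lowest located minimum, by 1.2 kcal/mol.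

Solvent comes last. I begin with one medium in its two continuum models. Going from the gas phase to a conductor-like polarizable continuum model of acetonitrile at B3LYP-D3(BJ)/def2-SVP, in electronic energy, moves the barrier, counted from the reactant at its lowest located minimum, by 0.7 kcal/mol, which counts as about the same. Going from the gas phase to the SMD (solvation model based on density) continuum model of acetonitrile at B3LYP-D3(BJ)/def2-SVP, in electronic energy, lowers the barrier, counted from the reactant at its lowest located minimum, by 1.1 kcal/mol. Then I take the other medium in the same two models. Going from the gas phase to a conductor-like polarizable continuum model of toluene at B3LYP-D3(BJ)/def2-SVP, in electronic energy, moves the barrier, counted from the reactant at its lowest located minimum, by 0.6 kcal/mol, which counts as about the same. Going from the gas phase to the SMD (solvation model based on density) continuum model of toluene at B3LYP-D3(BJ)/def2-SVP, in electronic energy, lowers the barrier, counted from the reactant at its lowest located minimum, by 1.1 kcal/mol.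

That leaves the place where the step leads, the closed ring as drawn. The closure comes out with a -45.8 kcal/mol reaction energy in electronic energy between the minima at the two ends of the path at B3LYP-D3(BJ)/def2-SVP in the gas phase. The step ends with a -51.1 kcal/mol reaction energy in electronic energy between the minima at the two ends of the path at ωB97M-V/def2-TZVP//B3LYP-D3(BJ)/def2-SVP in the gas phase.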